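The five-membered ring of the ketone in `C[C@H:9]1[CH:3]=[C:1](c2cccc(C#N)c2)[CH2:4][C:5]1=[O:7]>>C/[CH:9]=[CH:3]\[C:1](c1cccc(C#N)c1)=[CH2:4].[C-:5]#[O+:7]` holds every reacting atom except the oxygen. C5 carries the carbonyl oxygen O7 and has two ring neighbours: C9, which bears a methyl group and a hydrogen, and C4, a methylene carbon. Beyond them stands the ring double bond C3-C1, and C1 bears the aryl ring with its cyano group in the meta position.

What has to change across the arrow? Two bonds break, C9-C5 and C4-C5, and C5 leaves with O7 as carbon monoxide. In the open chain that remains, C3-C1 drops to a single bond, C9-C3 rises to a double bond and C1-C4 rises to a double bond, while in the carbon monoxide C5-O7 rises to a triple bond. The chain ends in the methyl group on one side and a methylene end on the other.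

As drawn, from left to right, this step is a cheletropic loss of carbon monoxide from a cyclic ketone to a diene.

How high is the saddle point of this step, and how far does its number differ from level to level? The saddle point and the minima on both sides were optimised at B3LYP-D3(BJ)/def2-SVP, and every other level here is a single point on those structures. Unless something else is named, an energy here is an electronic energy at B3LYP-D3(BJ)/def2-SVP in the gas phase, and a barrier is counted from the reactant at its lowest located minimum. The climb from the ring ketone comes out as a barrier of 57.5 kcal/mol in electronic energy above the reactant at its lowest located minimum at B3LYP-D3(BJ)/def2-SVP in the gas phase. Between the two sides of the arrow the calculation puts a reaction energy of 32.0 kcal/mol in electronic energy between the separate, relaxed molecules of the two sides at B3LYP-D3(BJ)/def2-SVP in the gas phase.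

What belongs to the same basis set at B3LYP/def2-SVP? The saddle point now carries a barrier of 59.1 kcal/mol in electronic energy above the reactant at its lowest located minimum at B3LYP/def2-SVP//B3LYP-D3(BJ)/def2-SVP in the gas phase. The two sides stand apart by a reaction energy of 30.1 kcal/mol in electronic energy between the separate, relaxed molecules of the two sides at B3LYP/def2-SVP//B3LYP-D3(BJ)/def2-SVP in the gas phase. In electronic energy in the gas phase, the change from B3LYP-D3(BJ)/def2-SVP to B3LYP/def2-SVP//B3LYP-D3(BJ)/def2-SVP raises the barrier, counted from the reactant at its lowest located minimum, by 1.5 kcal/mol.

And with the basis set exchanged, at B3LYP-D3(BJ)/6-31G(d)? Here the climb comes out as a barrier of 55.5 kcal/mol in electronic energy above the reactant at its lowest located minimum at B3LYP-D3(BJ)/6-31G(d)//B3LYP-D3(BJ)/def2-SVP in the gas phase. For the two sides there is a reaction energy of 31.4 kcal/mol in electronic energy between the separate, relaxed molecules of the two sides at B3LYP-D3(BJ)/6-31G(d)//B3LYP-D3(BJ)/def2-SVP in the gas phase. In electronic energy in the gas phase, the change from B3LYP-D3(BJ)/def2-SVP to B3LYP-D3(BJ)/6-31G(d)//B3LYP-D3(BJ)/def2-SVP lowers the barrier, counted from the reactant at its lowest located minimum, by 2.0 kcal/mol.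

One level remains, with another functional and another basis set: what does M06-2X/def2-TZVP give on these structures? The saddle point carries a barrier of 57.6 kcal/mol in electronic energy above the reactant at its lowest located minimum at M06-2X/def2-TZVP//B3LYP-D3(BJ)/def2-SVP in the gas phase. For the two sides there stands a reaction energy of 25.6 kcal/mol in electronic energy between the separate, relaxed molecules of the two sides at M06-2X/def2-TZVP//B3LYP-D3(BJ)/def2-SVP in the gas phase. In electronic energy in the gas phase, the change from B3LYP-D3(BJ)/def2-SVP to M06-2X/def2-TZVP//B3LYP-D3(BJ)/def2-SVP moves the barrier, counted from the reactant at its lowest located minimum, by 0.1 kcal/mol, which counts as about the same.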